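`CC(C)O/[CH:6]=[CH:2]\[CH2:4][O:5][C:9]#[N:3]>>CC(C)O[C@@H:6]([CH:2]=[CH2:4])[N:3]=[C:9]=[O:5]`

`Fc1ccc(/[CH:6]=[CH:2]\[CH2:4][O:5][C:9]#[N:3])cc1>>Fc1ccc([C@@H:6]([N:3]=[C:9]=[O:5])[CH:2]=[CH2:4])cc1`

Read from left to right, both reactions drawn here are of one class: each is a [3,3]-sigmatropic rearrangement of an allylic cyanate or thiocyanate to an isocyanate or isothiocyanate.

One group separates these two substrates: the isopropoxy member has an isopropoxy group on C6, bonded through its oxygen, and the 4-fluorophenyl member has a 4-fluorophenyl ring there, bonded through a ring carbon opposite the fluorine. The rest of the two molecules is identical. Each is an open chain with an alkene between C6 and C2, a methylene carbon C4 on C2, and a cyanate unit on C4, in which O5 is bonded to C9 and C9 is triply bonded to N3.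

The same bonds change in both members. N3-C6 forms and O5-C4 breaks, which moves the cyanate unit from C4 to C6 and turns it round, with nitrogen as the new point of attachment. C2-C6 drops to a single bond, C4-C2 rises to a double bond, C9-O5 rises to a double bond, and N3-C9 drops to a double bond. The varied group therefore sits directly on a reacting atom, the carbon that takes on the new bond to nitrogen. Each product is an isocyanate: C6 bears a hydrogen, the varied group, N3 and a vinyl group made up of C2 and C4, and N3, C9 and O5 form the isocyanate unit.

The zero of both barriers is the reactant at its lowest located minimum; all barriers here are electronic energies from one level, B3LYP-D3(BJ)/def2-SVP; which barrier is the lower is said only for gaps over 1.0 kcal/mol; both media are asked on one set of geometries, optimised in the gas phase.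

The barriers in the gas phase are 9.3 kcal/mol for the isopropoxy member and 14.3 kcal/mol for the 4-fluorophenyl member, a gap of 5.0 kcal/mol with the isopropoxy member as the lower.

For the isopropoxy member the barrier in a conductor-like polarizable continuum model of toluene is 7.5 kcal/mol, for the 4-fluorophenyl member it is 13.3 kcal/mol: the isopropoxy member has the lower one, by 5.8 kcal/mol.

Between the gas phase and the conductor-like model of toluene the two barriers move by -1.8 kcal/mol (the isopropoxy member) and -1.0 kcal/mol (the 4-fluorophenyl member); the 4-fluorophenyl member's barrier less the isopropoxy member's makes a gap of +5.0 kcal/mol before the change and of +5.8 kcal/mol after, a move of 0.8 kcal/mol.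

Taking the counted pairs of the class together, 206 pairs of 148 reactions, the median size of a barrier's move is 0.6 kcal/mol, that of a gap's move 0.4 kcal/mol; 1.1 kcal/mol or less holds for eight of ten gaps; of the 141 pairs whose gap is called in the gas phase, the order is kept in the conductor-like model of toluene by 137, turned round by none and too close to call for 4; the count holds this pair too.

When a further pair of the class is taken up, the gap in the gas phase stands for the gap in the conductor-like model of toluene, give or take 1.1 kcal/mol in eight cases of ten; against a gap's 0.4 kcal/mol, a barrier's own median move is 0.6 kcal/mol: more, but not twice as much; these numbers leave aside how near the continuum model comes to the truth.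

Here the gap moves by 0.8 kcal/mol and so lies within the 1.1 kcal/mol that eight of ten keep; and the order stands: the lower barrier is the isopropoxy member's in the gas phase and in the conductor-like model of toluene.

How often such an estimate holds was counted on some computed cases of the class; for further cases it may hold less often.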